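`Brc1ccc(-c2ccc[n:5][c:6]2[N:9]=[N+:7]=[N-:1])cc1`

I start with what is drawn. An azide group sits on C6, attached through N9, with N7 in the middle and N1 at the end. C6 is bonded to the ring nitrogen N5. The ring carbon on the other side of C6 carries an aryl group with a bromine at its para position.

Here is the step: `Brc1ccc(-c2ccc[n:5][c:6]2[N:9]=[N+:7]=[N-:1])cc1>>Brc1ccc(-c2ccc[n:5]3[n:1][n:7][n:9][c:6]23)cc1`.

The step drawn here, read from left to right, is an azide-tetrazole ring closure.

I read the change off the drawing. N5-N1 is the new bond. The product carries a new five-membered ring of four nitrogens and one carbon, fused to the six-membered ring.

What should this cost? One would expect the main price to be bending the azide out of its straight line toward N5. The forecaster argued that the aryl group beside C6 would push the azide toward N5 and help the closure. The forecaster expected the product to lie below the azide, since the new bond should outweigh what the azide gives up. It reasoned that the aryl group would trim that gain in the fused product.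

Now I need a height. The level is ωB97M-V/def2-TZVP//B3LYP-D3(BJ)/def2-SVP in the gas phase and the energies are given in electronic energy, unless something else is named; a barrier is counted from the reactant at its lowest located minimum.

I begin at the saddle point. The calculation gives a barrier of 19.6 kcal/mol in electronic energy above the reactant at its lowest located minimum at ωB97M-V/def2-TZVP//B3LYP-D3(BJ)/def2-SVP in the gas phase. The blind forecast of 19.0 kcal/mol for the barrier in electronic energy above the reactant at its lowest located minimum at ωB97M-V/def2-TZVP//B3LYP-D3(BJ)/def2-SVP in the gas phase came out 0.6 kcal/mol too low, which counts as a hit.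

I go through the kinds of energy in turn. Zero-point energy comes first, with a barrier of 19.1 kcal/mol in electronic energy with zero-point energy above the reactant at its lowest located minimum at ωB97M-V/def2-TZVP//B3LYP-D3(BJ)/def2-SVP in the gas phase. Enthalpy comes next, with a barrier of 18.5 kcal/mol in enthalpy above the reactant at its lowest located minimum at ωB97M-V/def2-TZVP//B3LYP-D3(BJ)/def2-SVP in the gas phase. Then I reach a barrier of 20.0 kcal/mol in free energy (harmonic, 1 atm) above the reactant at its lowest located minimum at ωB97M-V/def2-TZVP//B3LYP-D3(BJ)/def2-SVP in the gas phase. Treating the low modes differently gives a barrier of 19.8 kcal/mol in free energy (low modes after Grimme, 1 atm) above the reactant at its lowest located minimum at ωB97M-V/def2-TZVP//B3LYP-D3(BJ)/def2-SVP in the gas phase.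

One thing remains: the standard state. A standard state is the fixed reference concentration at which every dissolved species is counted in a free energy. With that change the harmonic treatment gives a barrier of 20.0 kcal/mol in free energy (harmonic, 1 M) above the reactant at its lowest located minimum at ωB97M-V/def2-TZVP//B3LYP-D3(BJ)/def2-SVP in the gas phase. The Grimme treatment gives a barrier of 19.8 kcal/mol in free energy (low modes after Grimme, 1 M) above the reactant at its lowest located minimum at ωB97M-V/def2-TZVP//B3LYP-D3(BJ)/def2-SVP in the gas phase.

Where does the count start? This is one molecule, so there are no partners to separate. The end of the path is a starting point of its own, and from there I get a barrier of 19.6 kcal/mol in electronic energy above the minimum at the reactant end of the path at ωB97M-V/def2-TZVP//B3LYP-D3(BJ)/def2-SVP in the gas phase.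

Now I follow the step to its end. The path ends show a -5.9 kcal/mol reaction energy in electronic energy between the minima at the two ends of the path at ωB97M-V/def2-TZVP//B3LYP-D3(BJ)/def2-SVP in the gas phase. The geometry method gives a -1.4 kcal/mol reaction energy in electronic energy between the minima at the two ends of the path at B3LYP-D3(BJ)/def2-SVP in the gas phase. The relaxed molecules show a -5.9 kcal/mol reaction energy in electronic energy between the separate, relaxed molecules of the two sides at ωB97M-V/def2-TZVP//B3LYP-D3(BJ)/def2-SVP in the gas phase. The blind forecast of -6.0 kcal/mol for the reaction energy in electronic energy between the separate, relaxed molecules of the two sides at ωB97M-V/def2-TZVP//B3LYP-D3(BJ)/def2-SVP in the gas phase came out 0.1 kcal/mol too low, which counts as a hit.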